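Notes to self on the double hydrogen transfer from `CC` to `C=C=C`. The forecaster could see the drawn structures, the list of bonds that change, the level and the medium. It could see no energy, no distance and no bond order from the calculation.

The labelled reaction is `[CH3:1][CH3:8].C=[C:5]=[CH2:7]>>[CH2:1]=[CH2:8].C=[CH:5][CH3:7]`. Read off the drawing: C8-H8 breaks and C1-H1 breaks. H8-C5 forms, which puts H8 on the middle carbon of the three-carbon partner. H1-C7 forms, which puts H1 on an end carbon. C8-C1 rises to a double bond, and C7-C5 drops to a single bond. The reacting atoms C1, H1, C7, C5, H8 and C8 make a ring of six atoms. The products are `C=C` and `C=CC`.

Now the forecast. The forecaster reasoned that the two carbon-hydrogen bonds to be broken are strong and unpolarised. It thought that nothing on the two-carbon partner helps the new double bond beyond that bond itself. The forecaster judged the three-carbon partner to be somewhat more willing, and it expected the overall exchange to release some energy. The forecaster concluded that breaking two strong bonds at once should still cost a great deal. Since the forecaster expected only a mild release of energy, it reasoned that the transition state should be central. The breaking C1-H1 was expected to be stretched, and the forming H8-C5 was expected to be still long.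

Next, what the calculation gives, geometry before energy. The saddle point shows H8-C5 at 1.34 Å and H1-C7 at 1.45 Å and C8-H8 at 1.38 Å and C1-H1 at 1.32 Å at the transition state. A note on terms before the bond orders: by bond order is meant the Wiberg bond order in the IAO basis, by charge the IAO charge, at B3LYP-D3(BJ)/def2-SVP on the data set's geometries. For the hydrogen going to C5, the calculation gives a bond order of 0.47 for C8-H8 at the transition state and a bond order of 0.47 for H8-C5. On that pair: at the transition state, C8-H8 and H8-C5 are about equally far along. For the other hydrogen the calculation gives a bond order of 0.54 for C1-H1 at the transition state and a bond order of 0.41 for H1-C7. The two carbon-carbon bonds of the ring come out with a bond order of 1.33 for C8-C1 and a bond order of 1.37 for C7-C5. On the four bonds to hydrogen as a group: on average the four forming and breaking bonds stand at 47% of their change in bond order. The calculation also gives a synchronicity of 0.95 at the transition state.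

For the energies a convention is needed: what follows is electronic energy at B3LYP-D3/TZVP in the gas phase wherever nothing else is named, with each barrier counted from the separate reactants, each as the data set optimised it on its own. The energies are the RGD1 data set's own, at B3LYP-D3/TZVP; the set assigned the saddle point to this reaction with a trained classifier and reports no path followed from it at a DFT level; bond orders and charges are ours, at B3LYP-D3(BJ)/def2-SVP on the data set's geometries. The calculation gives a barrier of 48.3 kcal/mol in electronic energy at B3LYP-D3/TZVP in the gas phase (above the separate reactants, each as the data set optimised it on its own). Between the two sides it gives a reaction energy of -6.1 kcal/mol in electronic energy at B3LYP-D3/TZVP in the gas phase (between the molecules of the two sides, each as the data set optimised it on its own). For the way back it gives a reverse barrier of 54.5 kcal/mol in electronic energy at B3LYP-D3/TZVP in the gas phase (above the separate products, each as the data set optimised it on its own).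

The verdicts, item by item. On the barrier: the blind forecast of 50.0 kcal/mol for the barrier in electronic energy at B3LYP-D3/TZVP in the gas phase (above the separate reactants, each as the data set optimised it on its own) came out 1.7 kcal/mol too high, which counts as a hit. On the forming bond to the middle carbon: the blind forecast of 1.40 Å for H8-C5 at the transition state came out 0.06 Å too long, which counts as a hit. On the breaking bond: the forecast of 1.38 Å for C1-H1 came out 0.06 Å too long, which counts as a hit. On the look of the saddle point: the blind forecast that the transition state would be central holds: this is a central transition state.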